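Which bonds have to break in `O=[C:7]1[CH2:3]/[C:1](=C\c2ccoc2)[O:9]1>>O=[C:7]=[O:9].C(c1ccoc1)=[C:1]=[CH2:3]`, and what becomes of C3-C1 and C7-O9?

As drawn, from left to right, this step is a loss of carbon dioxide from a 4-alkylidene beta-lactone to an allene.

Two bonds break: C3-C7 and O9-C1. The reactant holds a four-membered ring of C7, C3, C1 and O9. C7 is the carbonyl carbon: it carries a doubly bonded oxygen outside the ring and has single bonds to C3 and O9. C3 is a methylene carbon with two hydrogens, lying between C7 and C1. C1 has single bonds to C3 and O9 and an exocyclic double bond to a carbon with one hydrogen; that carbon carries a furan ring, joined through a ring carbon that has no bond to the furan oxygen. One product is carbon dioxide, in which C7-O9 rises to a double bond. The other is the allene, in which C3-C1 rises to a double bond: C1 is its central carbon, with two double bonds, and C3 is its methylene end.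

Every barrier is taken from the reactant at its lowest located minimum; the structures are the gas-phase ones throughout, and a solvent model is laid on them in single-point calculations; barriers are told in electronic energy, at B3LYP-D3(BJ)/def2-SVP. From the gas phase to a conductor-like polarizable continuum model of toluene this step's barrier goes from 48.8 kcal/mol to 47.8 kcal/mol; the shift with the change of medium is -1.0 kcal/mol. In the class as counted, 60 steps, the shifts centre on a median of -1.1 kcal/mol, with eight of ten inside -1.9 kcal/mol to -0.2 kcal/mol; this step is one of the counted; it lies within that span. With a further step of the class in view, take 1.1 kcal/mol off its barrier in the gas phase to estimate the one in the conductor-like model of toluene, in most cases within 0.9 kcal/mol, the span's greatest distance from the median; no error of a continuum model is in that margin, only the spread of the shift; at 0.9 kcal/mol the margin is over half of the median's 1.1 kcal/mol: the rule says which way the barrier shifts rather than how far. Carried out on this step, the rule gives 48.8 kcal/mol less 1.1 kcal/mol, that is 47.7 kcal/mol; computed in the conductor-like model of toluene, the barrier is 47.8 kcal/mol, a distance of 0.1 kcal/mol, inside the margin; the barrier in the gas phase, left as it is, lies 1.0 kcal/mol from the value computed in the conductor-like model of toluene.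

How often such an estimate holds was counted on some computed cases of the class; for further cases it may hold less often.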